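Start with what sits around the reacting atoms in `OC/[CH:9]=[CH:1]/[CH2:2][O:6][CH:4]=[CH2:8]`. O6 is an ether oxygen between the allylic methylene C2 and the vinyl carbon C4, and C8 is the free methylene end of that vinyl group. C9 carries a hydroxymethyl group. To reach `OC[C@@H:9]([CH2:8][CH:4]=[O:6])[CH:1]=[CH2:2]`, the new bond C8-C9 forms and O6-C2 breaks. C4-O6 rises to a double bond, which gives the aldehyde, and C2-C1 rises to a double bond, which gives the terminal vinyl group. C8-C4 drops to a single bond, and C1-C9 drops to a single bond. At the transition state the reacting atoms form a ring of six atoms, a chair.

The forecaster reasoned that the breaking carbon-oxygen bond would be only partly paid back by the forming carbon-carbon bond at the saddle point. It thought the hydroxymethyl group should change the electronic picture very little, and, mistakenly, that the hydroxyl could stabilise the starting minimum through a contact with the ether oxygen, which the E double bond in fact holds out of its reach. For the reaction energy, the forecaster argued that trading the vinyl ether for an aldehyde should be strongly favourable. It expected the change from an internal to a terminal alkene to take some of that back.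

Before any energy, the convention: the level is ωB97M-V/def2-TZVP//B3LYP-D3(BJ)/def2-SVP in the gas phase and the energies are given in electronic energy, unless something else is named; a barrier is counted from the reactant at its lowest located minimum. The saddle point then stands at a barrier in electronic energy above the reactant at its lowest located minimum at ωB97M-V/def2-TZVP//B3LYP-D3(BJ)/def2-SVP in the gas phase that comes to 34.0 kcal/mol. On the height of the climb, the blind forecast of 31.0 kcal/mol for the barrier in electronic energy above the reactant at its lowest located minimum at ωB97M-V/def2-TZVP//B3LYP-D3(BJ)/def2-SVP in the gas phase was 3.0 kcal/mol too low. The blind forecast of -17.0 kcal/mol for the reaction energy in electronic energy between the separate, relaxed molecules of the two sides at ωB97M-V/def2-TZVP//B3LYP-D3(BJ)/def2-SVP in the gas phase was 0.4 kcal/mol too low, which counts as a hit.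

That was the bare electronic number. Zero-point energy is the vibrational energy that a molecule keeps even in its lowest state. With it included, going from electronic energy to electronic energy with zero-point energy at B3LYP-D3(BJ)/def2-SVP in the gas phase lowers the barrier, counted from the reactant at its lowest located minimum, by 1.6 kcal/mol. For the enthalpy, going from electronic energy to enthalpy at B3LYP-D3(BJ)/def2-SVP in the gas phase lowers the barrier, counted from the reactant at its lowest located minimum, by 1.9 kcal/mol. Going on to the free energy, the calculation finds a barrier in free energy (harmonic, 1 atm) above the reactant at its lowest located minimum at ωB97M-V/def2-TZVP//B3LYP-D3(BJ)/def2-SVP in the gas phase that comes to 33.4 kcal/mol. Treating the low modes differently leaves a barrier in free energy (low modes after Grimme, 1 atm) above the reactant at its lowest located minimum at ωB97M-V/def2-TZVP//B3LYP-D3(BJ)/def2-SVP in the gas phase that comes to 33.0 kcal/mol. Changing the standard state as well, one has a barrier in free energy (low modes after Grimme, 1 M) above the reactant at its lowest located minimum at ωB97M-V/def2-TZVP//B3LYP-D3(BJ)/def2-SVP in the gas phase that comes to 33.0 kcal/mol.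

The starting point of the count is the other choice. Followed back from the saddle point, the path ends in a minimum of its own, and from there the molecule faces a barrier in electronic energy above the minimum at the reactant end of the path at ωB97M-V/def2-TZVP//B3LYP-D3(BJ)/def2-SVP in the gas phase that comes to 32.1 kcal/mol.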